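Which bonds change in the step `C[C:8](=O)[N:6](C)/[CH:2]=[N:7]/c1cccc(C#N)c1>>C[C:8](=O)[N:7](c1cccc(C#N)c1)/[CH:2]=[N:6]/C`, and how high is its barrier? The step drawn here, read from left to right, is a 1,3-shift of an acyl group between the two nitrogens of an amidine. On the left side, C2 carries one hydrogen and stands between the two nitrogens, joined to N6 by a single bond and to N7 by a double bond. N6 bears three carbons: a methyl group, C2 and the acetyl carbon C8. N7 bears two: C2 and a phenyl ring. That ring also carries a cyano group, with one ring carbon between the carbon bonded to N7 and the carbon bearing the cyano group. C8 is the carbonyl carbon of the acetyl group. It has a double bond to oxygen, a bond to a methyl group and the bond to N6.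

The reacting atoms are C8, N6, C2 and N7. The methyl group stays on N6 and the cyanophenyl group stays on N7. The carbonyl oxygen and the methyl group of the acetyl unit stay on C8, and the hydrogen stays on C2. Four bonds change. C8-N7 forms. C8-N6 breaks. N6-C2 rises to a double bond. C2-N7 drops to a single bond. The product has the acetyl group on N7, which now bears three carbons: C8, C2 and the ring carbon of the cyanophenyl group. N6 is left with its methyl group and a double bond to C2. The geometries come from B3LYP-D3(BJ)/def2-SVP; the barriers, electronic energies in the gas phase, count from the reactant at its lowest located minimum. From B3LYP-D3(BJ)/def2-SVP to B3LYP-D3(BJ)/def2-TZVP this step's barrier goes from 39.1 kcal/mol to 38.6 kcal/mol: by -0.5 kcal/mol. Eight of ten of the 49 steps of its class computed alike show a move between -0.4 kcal/mol and +1.0 kcal/mol, with a median of +0.2 kcal/mol: this step lies under the lower end of that span. Between B3LYP-D3(BJ)/def2-SVP and B3LYP-D3(BJ)/def2-TZVP the class's median move is small, +0.2 kcal/mol: on a next step of this class computed alike it is the allowance that counts: 0.8 kcal/mol around the barrier at B3LYP-D3(BJ)/def2-SVP with the median added, as in eight of ten or more of these steps. For this step the sum is 39.3 kcal/mol and the barrier at B3LYP-D3(BJ)/def2-TZVP 38.6 kcal/mol: 0.7 kcal/mol apart, within the allowance; the allowance is the longer of the span's two sides, so a step beyond the span's nearer end can still lie within the allowance; taken as it is, the barrier at B3LYP-D3(BJ)/def2-SVP misses that at B3LYP-D3(BJ)/def2-TZVP by 0.5 kcal/mol; this step is itself among the 49 steps counted.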